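The bonds to make and break, in `C[Si](C)(C)[C:1](/[CH:9]=[CH:10]\[CH:6]=[CH:2]/[CH3:4])=[CH:5]\Cl>>C[Si](C)(C)/[C:1](=[CH:9]/[CH:10]=[CH:6]\[CH:2]=[CH2:4])[CH2:5]Cl`: H4-C5 forms, H4-C4 breaks, and H4 crosses from one end of the carbon chain to the other. The reactant is an open chain of seven carbons, running C5, C1, C9, C10, C6, C2, C4, with three double bonds along it: C1-C5, C9-C10 and C2-C6. C4 is the methyl end, and H4 is one of its three hydrogens. C5 is the other end, a doubly bonded carbon with chlorine and one hydrogen on it. Its neighbour C1 carries the trimethylsilyl group and no hydrogen. C2, next to C4, bears one hydrogen and no group. Along the chain, C2-C4 rises to a double bond, C6-C10 rises to a double bond and C1-C9 rises to a double bond, while C2-C6 drops to a single bond, C9-C10 drops to a single bond and C1-C5 drops to a single bond. In the product, C4 ends the chain as a methylene, and C5 is a saturated carbon holding chlorine and two hydrogens, the former H4 among them.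

This reaction's class has a card (the numbers of one class's reactions, counted together), which rests on 47 reactions of our own computing; each is, as drawn, a [1,7]-sigmatropic hydrogen shift; they all start from a hepta-1,3,5-triene with one group, at position 3, or a hepta-1,3,5-triene with two groups, at positions 1 and 2, or 2 and 7, and bear the hydrogen that shifts on carbon 7 of that chain; where a reaction has more than one path, the card counts the one that forms the new double bonds in the (E) and (Z) forms. Energies are electronic energies at ωB97M-V/def2-TZVP//B3LYP-D3(BJ)/def2-SVP in the gas phase; a barrier counts from the minimum at the reactant end of the path. Half of the card's barriers lie under 23.9 kcal/mol, half over it; the middle eight tenths reach from 23.0 kcal/mol to 27.1 kcal/mol. On its own members, one left out at a time, the card's estimate errs by 1.3 kcal/mol on the mean and stays within two kcal/mol for 70% of them. Left out in its turn, this reaction is given 23.8 kcal/mol. For this reaction the calculation gives a barrier of 26.6 kcal/mol. The range of eight in ten of the card's barriers has this one inside it. The estimate missed by 2.8 kcal/mol, too low; that is larger than the card's mean error of 1.3 kcal/mol. At the saddle point, the card has H4-C5 between 1.35 Å and 1.39 Å in eight of ten reactions and estimates 1.37 Å; calculated: 1.35 Å; the card has H4-C4 between 1.36 Å and 1.39 Å in eight of ten reactions and estimates 1.37 Å; calculated: 1.36 Å.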